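`c1ccc(-c2cn[c:1]([N:8]=[N+:6]=[N-:7])[n:3]c2)cc1>>c1ccc(-c2cn[c:1]3[n:8][n:6][n:7][n:3]3c2)cc1`

`O=C(c1cn[c:1]([N:8]=[N+:6]=[N-:7])[n:3]c1)C(F)(F)F>>O=C(c1cn[c:1]2[n:8][n:6][n:7][n:3]2c1)C(F)(F)F`

The pair shown is made of two reactions of a single class: each time, from left to right as drawn, an azide-tetrazole ring closure.

The phenyl member and the trifluoroacetyl member both start from a pyrimidine, a six-membered ring with two nitrogen atoms. An azide chain stands on the ring carbon between those two nitrogens. On the left-hand side of each reaction this chain is open: C1 bears N8, N8 is joined to N6, and N6 is joined to the terminal N7. N6 carries a positive formal charge and N7 a negative one. N3 is the ring nitrogen next to C1, and it has no bond to N7 on this side.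

On the right-hand side the chain has closed onto the ring nitrogen, and both formal charges are gone. The new bond is N3-N7, and the drawing shows no bond between two atoms broken. A tetrazole ring of five atoms, four of them nitrogen, now shares an edge with the six-membered ring. That edge is the bond between C1 and N3.

The one group that is changed is a phenyl group in the phenyl member and a trifluoroacetyl group, bonded through its carbonyl carbon, in the trifluoroacetyl member. On both sides it stands on the ring carbon opposite C1, and one ring carbon lies between that position and N3. The group is thus further off from the bonds that change.

The four numbers rest on the structures optimised at B3LYP-D3(BJ)/def2-SVP; what is compared throughout is the electronic reaction energy in the gas phase; two reaction energies within 1.0 kcal/mol of each other are too close to call; otherwise the more negative one is named as the lower; for both members the reaction energy is taken between the reactant and the product, each at its lowest located minimum, right-hand side less left-hand side. Taken at B3LYP-D3(BJ)/def2-SVP, the reaction energy is 6.1 kcal/mol in the phenyl member's case and 8.4 kcal/mol in the trifluoroacetyl member's: a difference of 2.3 kcal/mol, and the phenyl member lies lower. The reaction energies at B3LYP-D3(BJ)/def2-TZVP are 6.0 kcal/mol (the phenyl member) and 8.6 kcal/mol (the trifluoroacetyl member); the phenyl member's reaction energy is the lower of the two, by 2.6 kcal/mol. On paper, the trifluoroacetyl member's reaction forwards and the phenyl member's backwards add up to an exchange, whose energy is the trifluoroacetyl member's reaction energy less the phenyl member's. Between B3LYP-D3(BJ)/def2-SVP and B3LYP-D3(BJ)/def2-TZVP the shifts in reaction energy are -0.1 kcal/mol for the phenyl member, +0.2 kcal/mol for the trifluoroacetyl member; the difference between the two changes by 0.3 kcal/mol, from +2.3 kcal/mol to +2.6 kcal/mol. In this class, where 447 pairs of 391 reactions are counted, a reaction energy shifts by 0.1 kcal/mol in the median, a difference by 0.1 kcal/mol (sizes only); eight in ten differences change by 0.3 kcal/mol at most; ranking is possible at B3LYP-D3(BJ)/def2-SVP for 162 pairs: at B3LYP-D3(BJ)/def2-TZVP the ranking comes out the same in 153, opposite in none, too close to call in 9; this pair was itself counted for the class. For one more pair from the class, take the difference at B3LYP-D3(BJ)/def2-TZVP to be its value at B3LYP-D3(BJ)/def2-SVP: within 0.3 kcal/mol of that value eight times out of ten; of the 162 ranked pairs the ranking survives in 153; in this class one reaction energy alone shifts no more than a difference changes: 0.1 kcal/mol against 0.1 kcal/mol in the median; what is measured is the change of level, not the error of either level. Held against that rule, this pair's difference changes by 0.3 kcal/mol, within the rule's 0.3 kcal/mol; the ranking is the same both times: the phenyl member lies lower at B3LYP-D3(BJ)/def2-SVP and at B3LYP-D3(BJ)/def2-TZVP.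

How often such an estimate holds was counted on some computed cases of the class; for further cases it may hold less often.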